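Here is what you have on the board today: `CC(C)[C@@H:9]([C:2]#[CH:5])[O:6][S:1]C>>CC(C)[CH:9]=[C:2]=[CH:5][S@:1](C)=[O:6]`.

What would the forecaster look at first? The forecaster reasoned that the sulfur-oxygen double bond on the right should be much stronger than the single bond lost from the sulfenate on the left. It reasoned too that the propargylic carbon-oxygen bond should be comparatively weak. The forecaster concluded that the step would be strongly exothermic.

Before you follow that thought any further, name what you are looking at. As drawn, from left to right, this step is a [2,3]-sigmatropic rearrangement of a propargylic sulfenate to an allenyl sulfoxide.

Now read the left side with me. C9 carries an isopropyl group, a hydrogen, the alkyne carbon C2 and the oxygen O6. C2 is triply bonded to the terminal carbon C5. O6 is bonded to S1, and S1 carries a methyl group. On the right side, C9, C2 and C5 make up the allene, and S1 sits on C5 with its methyl group and O6.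

So what has to change? C5-S1 forms and C9-O6 breaks in the same step. C2-C9 rises to a double bond, and so does O6-S1. The triple bond between C2 and C5 becomes a double bond. At the transition state the reacting atoms form a ring of five atoms: C9, C2, C5, S1 and O6.

Back to the forecaster. What did that exothermic step mean for the transition state? The forecaster inferred that the transition state would be early. One would expect the two changing bonds to show that early position in their lengths. And the height of the barrier? The forecaster argued that the soft sulfur lone pair and the polarisable sulfur-oxygen bond would make the cyclic array loose. It reasoned that the barrier should therefore lie below those of all-carbon sigmatropic shifts. From these thoughts the forecaster guessed one barrier and one length for each of the two bonds.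

Now open the calculation. The level is ωB97M-V/def2-TZVP//B3LYP-D3(BJ)/def2-SVP in the gas phase, the energies are given in electronic energy and a barrier is counted from the reactant at its lowest located minimum, unless something else is named.

What does a continuum around the molecule do to the climb? Going from the gas phase to the SMD (solvation model based on density) continuum model of acetonitrile at B3LYP-D3(BJ)/def2-SVP, in electronic energy, moves the barrier, counted from the reactant at its lowest located minimum, by 0.5 kcal/mol: the two values count as about the same. Going from the gas phase to the SMD (solvation model based on density) continuum model of toluene at B3LYP-D3(BJ)/def2-SVP, in electronic energy, moves the barrier, counted from the reactant at its lowest located minimum, by 0.4 kcal/mol: the two values count as about the same.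

How high is the barrier, then? On the geometries optimised at B3LYP-D3(BJ)/def2-SVP, the saddle point's and those of the minima on both sides, the barrier in electronic energy above the reactant at its lowest located minimum in the gas phase comes to 21.7 kcal/mol at B3LYP-D3(BJ)/def2-SVP, 20.5 kcal/mol at B3LYP-D3(BJ)/6-31G(d), 28.5 kcal/mol at M06-2X/6-311+G(d,p), 26.6 kcal/mol at ωB97X-D/6-311+G(d,p) and 23.9 kcal/mol at ωB97M-V/def2-TZVP. The blind forecast of 21.0 kcal/mol for the barrier in electronic energy above the reactant at its lowest located minimum at ωB97M-V/def2-TZVP//B3LYP-D3(BJ)/def2-SVP in the gas phase turned out 2.9 kcal/mol too low. The energy of the whole step comes to a -2.0 kcal/mol reaction energy at ωB97M-V/def2-TZVP//B3LYP-D3(BJ)/def2-SVP in the gas phase, in electronic energy, between the reactant and the product, each at its lowest located minimum. At this level the step is less exothermic than the forecaster guessed.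

Next, the geometry, and you begin with the bond that breaks. The path starts from C9-O6 at 1.43 Å at the reactant end of the path. The saddle point then has C9-O6 at 1.91 Å at the transition state. The forecast of 1.95 Å for C9-O6 turned out 0.04 Å too long, which counts as a hit.

What about the bond that forms? The optimised saddle point has C5-S1 at 2.36 Å. The forecast of 2.55 Å for C5-S1 turned out 0.19 Å too long. The path closes with C5-S1 at 1.84 Å at the product end of the path.

Lengths alone give you only part of the story, so you need a second measure. Bond orders are Wiberg bond orders in the IAO basis and charges are IAO charges, at B3LYP-D3(BJ)/def2-SVP.

What do the bonds look like at the saddle point? The two drawn as changing show a bond order of 0.36 for C5-S1 at the transition state and a bond order of 0.46 for C9-O6. The bonds of the ring carry a bond order of 1.36 for C2-C9, a bond order of 1.12 for O6-S1 and a bond order of 2.41 for C5-C2.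

And the charges on the sulfur-oxygen pair? Sulfur carries 0.32 e on S1 at the reactant end of the path and 0.66 e on S1 at the transition state. Oxygen carries -0.50 e on O6 at the reactant end of the path and -0.67 e on O6 at the transition state.

How does the path run as a whole? Along the path the bonds change in one stage.

How far have the bonds come? C5-S1 has made 45% of its change in bond order at the transition state. C9-O6 has made 51% of its change in bond order. The two forming and breaking bonds have made 48% of their change in bond order on average, with a synchronicity of 0.93 at the transition state.

Where does that place the transition state? The blind forecast that the transition state would be early does not hold: the transition state is central.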